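Groups first, in `CCOC(=O)C[S:9]C.COC[CH2:4][Br:1]>>CCOC(=O)C[S@+:9](C)[CH2:4]COC.[Br-:1]`. S9 carries a methyl group and a methylene, and that methylene bears the ethyl ester group. C4 is a methylene end. It holds Br1 and a second methylene, and that second methylene bears the methoxy group. On the right of the arrow S9 holds three carbons and a positive charge. Br1 stands alone as an anion. The step drawn here, read from left to right, is a bimolecular alkylation of a sulfide by an alkyl halide to a sulfonium salt. Two bonds change. S9-C4 forms and C4-Br1 breaks.

Before any number I set down what the forecaster expected. The forecaster reasoned that the ester group would weaken S9 as a nucleophile and would raise the barrier. The forecaster judged that the unbranched C4 would be open to attack from the side opposite Br1. The forecaster thought bromide would be a good leaving group. It guessed a barrier from these groups. The forecaster pictured one transition state with both bond changes coupled, so it expected a path in one stage. The forecaster reasoned that a large and soft sulfur would push the transition state toward the product side. It also expected the ionic side to lie above the neutral pair, so it guessed a late transition state. The forecaster argued that the carbon-bromine bond would lengthen before the sulfur-carbon contact became a true bond, so it expected C4-Br1 to change ahead of S9-C4.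

Now the calculation. The level is B3LYP-D3(BJ)/ma-def2-SVP (with p functions on hydrogen) in a conductor-like polarizable continuum model of acetonitrile and the energies are given in electronic energy, unless something else is named; a barrier is counted from the complex of the two partners; the geometries were optimised in that medium too. The bond orders are of Wiberg's kind, in the IAO basis.

The bonds to look at are S9-C4 and C4-Br1. 25% into the stretch of the path in which the bonds change, the electronic energy at B3LYP-D3(BJ)/ma-def2-SVP (with p functions on hydrogen) in a conductor-like polarizable continuum model of acetonitrile stands at 14.9 kcal/mol above the complex of the two partners; S9-C4 is 2.73 Å long (bond order 0.15), C4-Br1 is 2.33 Å long (0.72). How many stages does the path run in? The blind forecast that the path would run in one stage holds: the path runs in one stage. Where does the transition state lie? The transition state lies at 47% of the stretch of the path in which the bonds change. For the height of the climb I have a barrier in electronic energy above the complex of the two partners at ωB97M-V/def2-TZVP//B3LYP-D3(BJ)/ma-def2-SVP (with p functions on hydrogen) in a conductor-like polarizable continuum model of acetonitrile that comes to 23.8 kcal/mol. The path itself carries a barrier in electronic energy above the complex of the two partners at B3LYP-D3(BJ)/ma-def2-SVP (with p functions on hydrogen) in a conductor-like polarizable continuum model of acetonitrile that comes to 18.3 kcal/mol. The blind forecast of 22.0 kcal/mol for the barrier in electronic energy above the complex of the two partners at B3LYP-D3(BJ)/ma-def2-SVP (with p functions on hydrogen) in a conductor-like polarizable continuum model of acetonitrile lies 3.7 kcal/mol over the calculated value. Now its position between the two ends: the blind forecast that the transition state would be late does not hold: the two forming and breaking bonds have made 46% of their change in bond order at the transition state, on average: by that measure (under 40% early, over 60% late) it is central; where it lies on the way, in per cent of the stretch, is another measure. Do the two bonds change together or one after the other? The blind forecast that C4-Br1 would change before S9-C4 along the path has the numbers leaning for it: set against a full single bond, the bond orders put C4-Br1 ahead, though not by enough on every measure for a firm call.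

I go on and read S9-C4 and C4-Br1 again. 76% into the stretch of the path in which the bonds change, the electronic energy at B3LYP-D3(BJ)/ma-def2-SVP (with p functions on hydrogen) in a conductor-like polarizable continuum model of acetonitrile stands at 12.2 kcal/mol above the complex of the two partners; S9-C4 is 2.19 Å long (bond order 0.71), C4-Br1 is 2.82 Å long (0.15). At 76% of that stretch the path is not yet at its end: the energy there lies 19.8 kcal/mol above the minimum at the product end of the path. The calculation gives a reaction energy in electronic energy between the minima at the two ends of the path at B3LYP-D3(BJ)/ma-def2-SVP (with p functions on hydrogen) in a conductor-like polarizable continuum model of acetonitrile that comes to -7.6 kcal/mol. At this level and between these minima, the forecaster's guess that the ionic side would lie above the neutral pair does not hold.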